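On seeing the structures, the forecaster thought of a hydrogen that moves within one molecule, from carbon to the far nitrogen. The reactant is `[H]/[N:4]=[NH+:1]\[C-:7](N)[C@H:5](C)O` and the product is `C/[C:5](O)=[C:7](/N)[NH:1][NH2:4]`. As drawn, C7 bears a negative formal charge and N1 a positive one, and the product carries no formal charges. H5 starts on C5, which also bears a methyl group and a hydroxyl group, and it ends on N4.

Which bonds must change? C5-H5 breaks and N4-H5 forms. In the drawings C7-C5 rises to a double bond, and N1-N4 drops to a single bond. The atoms C5, C7, N1, N4 and H5 make up a ring of five atoms at the transition state.

How high did the forecaster put the barrier? The forecaster reasoned that a ring of this size would keep the hydrogen from lying on a straight line between C5 and N4, and that this should push the barrier up. Against that, it reasoned that N4 would become strongly basic once the electrons of C7 reach it. The forecaster argued that the bond from C5 to H5 would be weakened by the hydroxyl group and by the neighbouring C7. The two sides were expected to balance at a middling height.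

Where did the forecaster put the transition state? The forecaster assumed that the loss of both formal charges should make the step strongly downhill, and it reasoned that this would pull the saddle point toward the reactant side. The bond from C5 to H5 was expected to be stretched only somewhat, while the contact of N4 with H5 would still be long. The hydrogen should then lie closer to carbon than to nitrogen.

What does the geometry of the saddle point look like? The calculation starts from C5-H5 measuring 1.11 Å at the reactant end of the path and ends with N4-H5 measuring 1.03 Å at the product end of the path. In between, the calculation gives lengths of 1.44 Å for N4-H5 and 1.39 Å for C5-H5 at the transition state. The saddle point has a single imaginary frequency of 1450i cm-1, and of the stretching of the two forming and breaking bonds in the imaginary mode, N4-H5 makes up 55%.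

How does the path run? According to the calculation, the path has a single stage, and along the path C5-H5 and N4-H5 change together.

How far have the bonds changed at the saddle point? A word on the quantities is needed here: bond orders are Wiberg bond orders in the IAO basis and charges are IAO charges, at B3LYP-D3(BJ)/def2-SVP. The calculation gives a C5-H5 bond order of 0.51 at the transition state and an N4-H5 bond order of 0.40. By this count the two forming and breaking bonds have made 44% of their change in bond order on average. The calculation also gives a synchronicity of 0.98 at the transition state. Along the backbone of the ring it finds a C7-C5 bond order of 1.14 at the transition state, an N1-C7 bond order of 1.37 and an N1-N4 bond order of 1.07.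

What charge does the moving hydrogen carry? The calculation gives a charge of 0.11 e on H5 at the reactant end of the path and then a charge of 0.15 e on H5 at the transition state. The nitrogen that receives it shows a charge of -0.57 e on N4.

What about the energies? For these, the level is ωB97M-V/def2-TZVP//B3LYP-D3(BJ)/def2-SVP in the gas phase and the energies are given in electronic energy, unless something else is named; a barrier is counted from the minimum at the reactant end of the path. The calculation gives a 21.3 kcal/mol barrier in electronic energy above the minimum at the reactant end of the path at ωB97M-V/def2-TZVP//B3LYP-D3(BJ)/def2-SVP in the gas phase. For the whole step it gives a reaction energy of -17.3 kcal/mol in electronic energy between the minima at the two ends of the path at ωB97M-V/def2-TZVP//B3LYP-D3(BJ)/def2-SVP in the gas phase.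

The verdicts come item by item. On the height of the climb: the blind forecast of 21.0 kcal/mol for the barrier in electronic energy above the minimum at the reactant end of the path at ωB97M-V/def2-TZVP//B3LYP-D3(BJ)/def2-SVP in the gas phase came out 0.3 kcal/mol too low, which counts as a hit. On the new bond to nitrogen: the blind forecast of 1.42 Å for N4-H5 at the transition state came out 0.02 Å too short, which counts as a hit. On the bond to carbon: the forecast of 1.30 Å for C5-H5 came out 0.09 Å too short, which counts as a hit. On the place of the saddle point along the path: the blind forecast that the transition state would be early does not hold: the saddle point is central.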